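`C[C:10](=[O:2])[C:8](c1ccco1)=[C:5]=[O:4].C[CH:6]=[O:7]`

What does replacing the 2-furyl group on C8 by an isobutyl group do to the barrier and to the transition state of the reaction `C[C:10](=[O:2])[C:8](c1ccco1)=[C:5]=[O:4].C[CH:6]=[O:7]>>C[C:10]1=[C:8](c2ccco2)[C:5](=[O:4])[O:7][C@H:6](C)[O:2]1`, where the isobutyl member starts from `CC(=O)C(=C=O)CC(C)C`?

Two bonds have to be made, O2-C6 and C5-O7, and no bond breaks outright as drawn. C10-C8 rises to a double bond. O2-C10, C8-C5 and C6-O7 each drop to a single bond. The drawn product holds a six-membered ring, with O4 outside it as a carbonyl oxygen.

The exchange sits on C8. This atom forms no new bond of its own, yet two of the bonds that change end on it, C10-C8 and C8-C5, and it stands next to C5, one end of the new bond C5-O7. O2-C6 lies further off, with C10 between C8 and O2. The 2-furyl group is a ring of five atoms, one of them oxygen, and the isobutyl group is a branched chain of four carbons. The partner `CC=O` and the methyl group on C10 are the same in both members.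

Three questions are open. Does the exchange at C8 alter the barrier, and by how much? Does it alter C5-O7, the new bond beside C8? Does it reach O2-C6 at the other end of the ring?

For the energies, the level is ωB97M-V/def2-TZVP//B3LYP-D3(BJ)/def2-SVP in the gas phase and the energies are given in electronic energy, unless something else is named; a barrier is counted from the separated molecules. On the barrier, from the 2-furyl member to the isobutyl member the barrier in electronic energy above the separated molecules at ωB97M-V/def2-TZVP//B3LYP-D3(BJ)/def2-SVP in the gas phase goes up by 2.7 kcal/mol, from 4.4 kcal/mol to 7.1 kcal/mol.

The transition states come next, bond by bond. C5 is bonded to C8, and the distance to look at in each member is C5-O7, with O2-C6 beside it as the other new bond. In the optimised structures, C5-O7 at the transition state of the 2-furyl member, 2.07 Å, is shorter than O2-C6, 2.23 Å, and C5-O7 at the transition state of the isobutyl member, 2.09 Å, is shorter than O2-C6, 2.23 Å.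

How far have the two new bonds come, and how evenly? For this question, by bond order is meant the Wiberg bond order in the IAO basis, at B3LYP-D3(BJ)/def2-SVP. Setting the two saddle points side by side, the two members are about the same in the O2-C6 distance, the C5-O7 distance, the mean share of their change in bond order that the two forming bonds have made and the synchronicity, all at the transition state. Where on the path do they stand? Here the transition state is early in both members.

Where does the step end? For the finished ring, the reaction energy in electronic energy between the separate, relaxed molecules of the two sides at ωB97M-V/def2-TZVP//B3LYP-D3(BJ)/def2-SVP in the gas phase for the isobutyl member, -33.7 kcal/mol, is higher than that for the 2-furyl member, -34.8 kcal/mol.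

The barriers can also be read with the energies of the geometry optimisation: the barrier in electronic energy above the separated molecules at B3LYP-D3(BJ)/def2-SVP in the gas phase for the 2-furyl member, 0.8 kcal/mol, is lower than that for the isobutyl member, 3.1 kcal/mol.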